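On seeing `COC(=O)[CH:6]=[N+:1]=[N-:5].COC(=O)C[C:9](C)=[CH2:8]>>COC(=O)C[C@@:9]1(C)[C@H:6](C(=O)OC)[N:1]=[N:5][CH2:8]1` the forecaster thought that the alkene had no strong electron-withdrawing group to activate it. As drawn, from left to right, this step is a 1,3-dipolar cycloaddition of a diazo compound to an alkene. Partner A is `COC(=O)[CH:6]=[N+:1]=[N-:5]`, which bears N1, N5 and C6, and partner B is `[CH2:8]=[C:9](C)CC(=O)OC`, which bears C8 and C9.

Reading the drawing comes next. C6 is the diazo carbon and carries an ester group, N1 is the central nitrogen, and N5 is the terminal one. On the alkene, C8 is the terminal methylene, and C9 carries a methyl group and a methylene that leads to the second ester group. Two bonds form, C6-C9 and N5-C8, and C6, N1, N5, C8 and C9 end up in a five-membered ring. C6-N1 drops to a single bond, and so does C9-C8. In the drawn product, N1 and N5 are joined by a double bond.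

The forecaster reasoned that the ester on C6 would lower the energy of the filled orbital of the diazo partner. It reasoned that this ester and the unactivated alkene would both work against an easy step. It also expected the loss of the complex's stabilization to add to the intrinsic cost. The forecaster reasoned that the two substituents on C9 would keep C6-C9 the longer of the new bonds. N5-C8, at the unsubstituted methylene, should be shorter and more developed. The forecaster judged both partners only moderately activated, and it therefore expected a central transition state.

Now the optimised transition state. Its reacting atoms form a ring of five atoms, and the carbonyl group on C6 is s-trans. How long are the two new bonds at this point? The structure has a C6-C9 distance of 2.26 Å at the transition state. The forecast of 2.40 Å for C6-C9 came out 0.14 Å too long, which counts as a hit. The second new bond comes with an N5-C8 distance of 2.13 Å. The forecast of 2.20 Å for N5-C8 came out 0.07 Å too long, which counts as a hit. For scale, the ring at the end of the path has a C6-C9 distance of 1.56 Å at the product end of the path and an N5-C8 distance of 1.48 Å.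

How far have these bonds come? For this question, charges are IAO charges and bond orders are Wiberg bond orders in the IAO basis, at B3LYP-D3(BJ)/def2-SVP. The transition state has a bond order of 0.35 for C6-C9 at the transition state and a bond order of 0.39 for N5-C8. C6-C9 has covered 37% of the way to its product bond order, and N5-C8 has covered 40% of the way to its product bond order. The two forming bonds have made 38% of their change in bond order on average. The blind forecast that the transition state would be central does not hold: the transition state is early. N5-C8 and C6-C9 are about equally far along at the transition state, and along the path N5-C8 and C6-C9 change together. The path has a single stage.

What about the bonds already present in the partners? The same structure has a bond order of 1.21 for C6-N1 at the transition state, a bond order of 1.49 for C9-C8 and a bond order of 2.27 for N1-N5. Has charge passed from one partner to the other at this point? The calculation has a net charge of 0.00 e on partner A at the transition state and a net charge of 0.00 e on partner B at the transition state.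

Now the energies: unless the sentence names something else, read every energy as electronic energy at ωB97M-V/def2-TZVP on geometries from B3LYP-D3(BJ)/def2-SVP in the gas phase and every barrier as measured from the complex of the two partners. The step as a whole comes with a -23.3 kcal/mol reaction energy at ωB97M-V/def2-TZVP//B3LYP-D3(BJ)/def2-SVP in the gas phase, in electronic energy, between the minima at the two ends of the path. What does it take to bring the partners into the shape they have at the saddle point? The electronic distortion energy of partner B at B3LYP-D3(BJ)/def2-SVP in the gas phase, 13.3 kcal/mol, is smaller than that of partner A, 25.3 kcal/mol. Once distorted, the partners have an electronic interaction energy of -24.8 kcal/mol between the two distorted partners at the transition state at B3LYP-D3(BJ)/def2-SVP in the gas phase. The 25.3 kcal/mol of electronic energy to distort partner A, the 13.3 kcal/mol of electronic energy to distort partner B and the electronic interaction energy of -24.8 kcal/mol between them add up to the barrier of 13.8 kcal/mol in electronic energy above the separated molecules at B3LYP-D3(BJ)/def2-SVP in the gas phase.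

And how high is the climb from the complex? The calculation gives a 26.9 kcal/mol barrier at ωB97M-V/def2-TZVP//B3LYP-D3(BJ)/def2-SVP in the gas phase, in electronic energy, above the complex of the two partners. The blind forecast of 21.0 kcal/mol for the barrier in electronic energy above the complex of the two partners at ωB97M-V/def2-TZVP//B3LYP-D3(BJ)/def2-SVP in the gas phase came out 5.9 kcal/mol too low.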